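Start with the drawn reactant `[CH:9]1=[C:8](c2cccnc2)[CH2:7]O[CH2:3]1`. Its ring has five members, and the ring oxygen stands between C3 and C7. Each of these two carbons carries two hydrogens, among them H3 on C3 and H7 on C7. Next to C7 stands C8, which carries the pyridine ring and is doubly bonded to C9. Next to C3 stands C9, which carries one hydrogen.

The step drawn here, read from left to right, is a loss of dihydrogen from a five-membered ring (a 1,4-elimination across the ring).

The products are `c1cncc(-[c:8]2[cH:9][cH:3]o[cH:7]2)c1` and `[H][H]`. What must change can be read from the two sides. H7-C7 breaks, C3-H3 breaks, and H7-H3 forms. Within the ring, C7-C8 gains double-bond character, C9-C3 gains double-bond character, and C8-C9 drops to a single bond.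

What has to be known about this step? How high does the saddle point stand above the reactant? A barrier is always a barrier at some level, so how far does this one shift when the level changes? The saddle point and the minima on both sides were optimised at B3LYP-D3(BJ)/def2-SVP, and every other level named below is a single point on those geometries. Unless something else is named, an energy here is an electronic energy at B3LYP-D3(BJ)/def2-SVP in the gas phase, and a barrier is counted from the reactant at its lowest located minimum.

Take the shifts ahead of the barriers. Two of the other levels keep the basis set of the geometry's own level, and a third changes functional and basis set at once. Which way does the number go at the first of these? Going from B3LYP-D3(BJ)/def2-SVP to B3LYP/def2-SVP//B3LYP-D3(BJ)/def2-SVP, in electronic energy in the gas phase, raises the barrier, counted from the reactant at its lowest located minimum, by 1.2 kcal/mol. Does another functional on that basis set shift it as well? Going from B3LYP-D3(BJ)/def2-SVP to PBE0-D3(BJ)/def2-SVP//B3LYP-D3(BJ)/def2-SVP, in electronic energy in the gas phase, moves the barrier, counted from the reactant at its lowest located minimum, by 1.0 kcal/mol, which counts as about the same. And with a different functional and a different basis set at once? Going from B3LYP-D3(BJ)/def2-SVP to M06-2X/def2-TZVP//B3LYP-D3(BJ)/def2-SVP, in electronic energy in the gas phase, raises the barrier, counted from the reactant at its lowest located minimum, by 4.5 kcal/mol.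

With the shifts in hand, how high is the saddle point itself? The step has to pass a 51.4 kcal/mol barrier in electronic energy above the reactant at its lowest located minimum at B3LYP-D3(BJ)/def2-SVP in the gas phase. The next single point brings a 52.5 kcal/mol barrier in electronic energy above the reactant at its lowest located minimum at B3LYP/def2-SVP//B3LYP-D3(BJ)/def2-SVP in the gas phase. Then comes a 50.4 kcal/mol barrier in electronic energy above the reactant at its lowest located minimum at PBE0-D3(BJ)/def2-SVP//B3LYP-D3(BJ)/def2-SVP in the gas phase. The series of barriers ends on a 55.8 kcal/mol barrier in electronic energy above the reactant at its lowest located minimum at M06-2X/def2-TZVP//B3LYP-D3(BJ)/def2-SVP in the gas phase.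

One question is still open: how do the two sides of the reaction stand against each other, leaving the saddle point aside? For the two sides the calculation has a reaction energy in electronic energy between the separate, relaxed molecules of the two sides at B3LYP-D3(BJ)/def2-SVP in the gas phase that comes to 13.5 kcal/mol. Next stands a reaction energy in electronic energy between the separate, relaxed molecules of the two sides at B3LYP/def2-SVP//B3LYP-D3(BJ)/def2-SVP in the gas phase that comes to 12.0 kcal/mol. Then comes a reaction energy in electronic energy between the separate, relaxed molecules of the two sides at PBE0-D3(BJ)/def2-SVP//B3LYP-D3(BJ)/def2-SVP in the gas phase that comes to 16.7 kcal/mol. The series ends on a reaction energy in electronic energy between the separate, relaxed molecules of the two sides at M06-2X/def2-TZVP//B3LYP-D3(BJ)/def2-SVP in the gas phase that comes to 14.1 kcal/mol.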